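The structures in `C=C/[CH:8]=[N+:5](\C)[CH2-:1].C[C:9]#[CH:6]>>C=C[C@H:8]1[N:5](C)[CH2:1][C:9](C)=[CH:6]1` carry a vinyl group and one hydrogen on C8, a methyl group on N5, two hydrogens on C1, a methyl group on C9 and one hydrogen on C6. The step drawn here, read from left to right, is a 1,3-dipolar cycloaddition of an azomethine ylide to an alkyne. The azomethine ylide `C=C/[CH:8]=[N+:5](/[CH2-:1])C` has the chain C8, N5, C1, with a formal positive charge on N5 and a formal negative charge on the methylene end C1. The alkyne `[CH:6]#[C:9]C` has its triple bond between C6 and C9. The product side holds one neutral molecule, `C=C[C@@H:8]1[CH:6]=[C:9](C)[CH2:1][N:5]1C`, with a ring of five atoms: C8, N5, C1, C9 and C6. Two bonds are new, C8-C6 and C1-C9. No bond is gone outright: C8-N5 drops to a single bond, and C6-C9 is a double bond in the ring. C8 now carries four different substituents and is a stereocentre, drawn with one configuration. All energies are electronic energies in the gas phase; one set of geometries, optimised at B3LYP-D3(BJ)/def2-SVP, serves both levels; reaction energies are differences between the separate, relaxed molecules of the two sides. This step's reaction energy is -76.5 kcal/mol at B3LYP-D3(BJ)/def2-SVP and -82.3 kcal/mol at ωB97M-V/def2-TZVP: the reaction energy shifts by -5.8 kcal/mol. For this class (482 counted steps), the median shift is -3.8 kcal/mol, with eight of ten between -5.5 kcal/mol and -1.4 kcal/mol; among those counted, this step lies under that span. For a further step in this class, the estimate of the reaction energy at ωB97M-V/def2-TZVP is the value at B3LYP-D3(BJ)/def2-SVP less 3.8 kcal/mol, usually to within 2.4 kcal/mol, that span's farthest reach from its median; what the margin covers is the shift's spread among the counted steps, not the error of either level. Worked on this step, -76.5 kcal/mol less 3.8 kcal/mol makes -80.3 kcal/mol; the calculation at ωB97M-V/def2-TZVP has -82.3 kcal/mol; 2.0 kcal/mol apart, inside the margin; a step beyond the span's end nearer the median can still lie inside the margin, which is the span's longer side.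

How often such an estimate holds was counted on some computed cases of the class; for further cases it may hold less often.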